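Let us put the step on the board and read it from left to right: `C[Se@@:1](=[O:7])[CH2:9][CH2:8]c1cccc(C(F)(F)F)c1>>C[Se:1][OH:7].FC(F)(F)c1cccc([CH:8]=[CH2:9])c1`. As drawn, from left to right, this step is a selenoxide syn elimination.

The forecaster pictured O7 reaching over to H8 on C8, and it pictured C9-Se1 letting go in the same motion. The forecaster reasoned that the selenium-oxygen unit should be strongly polarised, with an oxygen basic enough to take a proton. It thought that the carbon-selenium bond should be long and weak, and that stretching it should cost the molecule little. The forecaster argued that the ring with its trifluoromethyl group should make H8 more acidic, and that it should ease the negative charge expected on C8. It thought that conjugation of the new alkene with the ring should help already at the saddle point. The forecaster concluded that these effects should keep the barrier down, and it settled on one figure. For the geometry, it expected both breaking bonds to stretch, with H8 sitting between C8 and O7. The forecaster reasoned that bond breaking and bond making should be equally advanced. It assumed that neither the cleavage nor the proton transfer should run ahead, so it judged that the transition state should be central.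

Now we turn to the calculation, and we start with what the drawing fixes. H8-O7 forms, H8-C8 and C9-Se1 break, Se1-O7 drops to a single bond, and C8-C9 rises to a double bond.

The calculation locates a saddle point with a single imaginary frequency of 1149i cm-1, and the path has a single stage. On the hydrogen side we begin with H8-C8 at 1.10 Å at the reactant end of the path. At the saddle point the optimised structure has H8-C8 at 1.34 Å at the transition state; the forecast of 1.35 Å for H8-C8 turned out 0.01 Å too long, which counts as a hit.

Then we go to the selenium side, with C9-Se1 at 2.01 Å at the reactant end of the path. The computed saddle point has C9-Se1 at 2.37 Å at the transition state. The forecast of 2.30 Å for C9-Se1 turned out 0.07 Å too short, which counts as a hit.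

The hydrogen's new partner comes in with H8-O7 at 1.28 Å, and the far end of the path has H8-O7 at 0.97 Å at the product end of the path. We also write down the torsion along the reacting atoms, an angle H8-C8-C9-Se1 of 3° at the transition state.

What moves as the molecule crosses the saddle point? Of the stretching of the three forming and breaking bonds in the imaginary mode, H8-O7 makes up 51%. Of the stretching of the three forming and breaking bonds in the imaginary mode, C9-Se1 makes up 0%. Along the path H8-C8 and H8-O7 change together.

For the bonding itself, the bond orders are of Wiberg's kind, in the IAO basis and the charges are IAO charges, at B3LYP-D3(BJ)/def2-SVP. On the board we put a bond order of 0.47 for H8-C8 at the transition state next to a bond order of 0.41 for H8-O7. The carbon-carbon link carries a bond order of 1.28 for C8-C9. The bond order of H8-C8 at the transition state, 0.47, is smaller than that of C9-Se1, 0.54.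

How far has each bond come? H8-C8 has covered 51% of the way to its product bond order at the transition state, and H8-O7 has covered 49% of the way to its product bond order. H8-C8 and H8-O7 are about equally far along at the transition state. For the selenium side, C9-Se1 has covered 36% of the way to its product bond order at the transition state. The three forming and breaking bonds have made 45% of their change in bond order on average, and the calculation has a synchronicity of 0.90 at the transition state. As for the place of the saddle point on the path, the blind forecast that the transition state would be central holds: the saddle point is central.

That leaves us the energies. Energies are given in electronic energy at ωB97M-V/def2-TZVP//B3LYP-D3(BJ)/def2-SVP in the gas phase and a barrier is counted from the minimum at the reactant end of the path, unless something else is named. The step as a whole comes with a reaction energy that comes to -3.3 kcal/mol in electronic energy between the minima at the two ends of the path at ωB97M-V/def2-TZVP//B3LYP-D3(BJ)/def2-SVP in the gas phase. Next we write the climb across the functionals on the board. The barrier in electronic energy above the minimum at the reactant end of the path in the gas phase, always with the saddle point and the minima on both sides as optimised at B3LYP-D3(BJ)/def2-SVP, comes to 18.2 kcal/mol at B3LYP-D3(BJ)/def2-SVP, 23.4 kcal/mol at M06-2X/6-31G(d), 23.5 kcal/mol at M06-2X/def2-TZVP, 20.7 kcal/mol at PBE0-D3(BJ)/def2-TZVP and 24.5 kcal/mol at ωB97M-V/def2-TZVP. The blind forecast of 17.0 kcal/mol for the barrier in electronic energy above the minimum at the reactant end of the path at ωB97M-V/def2-TZVP//B3LYP-D3(BJ)/def2-SVP in the gas phase turned out 7.5 kcal/mol too low.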